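`C/[N+:3]([O-:8])=[CH:2]/c1ccc(Cl)cc1.C/[CH:6]=[CH:1]\C=O`

Let us start at the board with what the drawing hands us. In the nitrone, N3 carries a methyl group and a formal positive charge, O8 is bonded to N3 with a formal negative charge, and C2-N3 is drawn as a double bond. C2, at the other end of that double bond, carries one hydrogen and a benzene ring with chlorine opposite the point of attachment. In the alkene, C6-C1 is drawn as the double bond; C6 carries a methyl group and C1 carries the formyl group. Each of these two carbons has one hydrogen as well.

Here is the step as drawn: `C/[N+:3]([O-:8])=[CH:2]/c1ccc(Cl)cc1.C/[CH:6]=[CH:1]\C=O>>C[N:3]1[O:8][C@H:1](C=O)[C@H:6](C)[C@H:2]1c1ccc(Cl)cc1`.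

The step drawn here, read from left to right, is a 1,3-dipolar cycloaddition of a nitrone to an alkene.

Reading the labels across the arrow, C2 is now joined to C6 and O8 is joined to C1, so two bonds form: C2-C6 and O8-C1. N3, O8, C1, C6 and C2 close a five-membered ring. C2-N3 drops to a single bond, and C6-C1 drops to a single bond. The formyl group stays on C1, the methyl group stays on C6, and the chlorinated ring stays on C2. The transition state we follow is endo, with the formyl group s-cis to the C6-C1 double bond, and its reacting atoms form a ring of five atoms.

Now we walk the path from the reactant end. What follows is electronic energy at B3LYP-D3(BJ)/def2-SVP in the gas phase, with each barrier counted from the complex of the two partners, wherever nothing else is named. For the bonds, the bond orders are of Wiberg's kind, in the IAO basis.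

We keep our eyes on C2-C6 and O8-C1, and the point at 24% of the stretch of the path in which the bonds change has an electronic energy at B3LYP-D3(BJ)/def2-SVP in the gas phase of 13.9 kcal/mol above the complex of the two partners, with 2.35 Å for C2-C6 (bond order 0.17), 2.39 Å for O8-C1 (0.11).

Where does the transition state lie? The transition state comes at 49% of the stretch of the path in which the bonds change.

How high does the saddle point stand? The calculation gives a 21.1 kcal/mol barrier in electronic energy above the complex of the two partners at B3LYP-D3(BJ)/def2-SVP in the gas phase. Beside it stands a 23.1 kcal/mol barrier in electronic energy above the complex of the two partners at ωB97M-V/def2-TZVP//B3LYP-D3(BJ)/def2-SVP in the gas phase.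

How far have C2-C6 and O8-C1 come at the saddle point, taken as a pair? The two forming bonds have made 44% of their change in bond order at the transition state, on average: by that measure (under 40% early, over 60% late) it is central; where it lies on the way, in per cent of the stretch, is another measure.

Do C2-C6 and O8-C1 change together, or one after the other? Along the path C2-C6 changes before O8-C1. Taking each bond on its own, C2-C6 has made half of its change by 46% of the stretch of the path in which the bonds change, and O8-C1 has made half of its change by 66% of that stretch. The path runs in one stage.

Now we read C2-C6 and O8-C1 once more, and the point at 99% of the stretch of the path in which the bonds change has an electronic energy at B3LYP-D3(BJ)/def2-SVP in the gas phase of 1.1 kcal/mol above the complex of the two partners, with 1.58 Å for C2-C6 (bond order 0.93), 1.52 Å for O8-C1 (0.87).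

The point at 99% of that stretch is not the path's end: its energy stands 5.1 kcal/mol above the minimum at the product end of the path. Then comes a reaction energy of -4.0 kcal/mol in electronic energy between the minima at the two ends of the path at B3LYP-D3(BJ)/def2-SVP in the gas phase. With the geometries unchanged, a better level, ωB97M-V/def2-TZVP, gives this step a reaction energy of -14.8 kcal/mol.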